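How high is the barrier of the step `O=[C:3]=[CH:9]Br.COC(C)=[C:2]=[O:7]>>CO/C(C)=[C:2]1/[C@@H:9](Br)[C:3](=O)[O:7]1`, and what does its transition state look like?

The forecaster thought straight away that the two substituents would decide which new bond should lead. The step drawn here, read from left to right, is a [2+2] cycloaddition of two ketenes to a 4-alkylidene beta-lactone (the diketene type). Partner A is `O=[C:3]=[CH:9]Br`, which bears C3 and C9, and partner B is `COC(C)=[C:2]=[O:7]`, which bears C2 and O7. Two bonds form, C9-C2 and C3-O7, and none breaks. The product as drawn holds a four-membered ring with an exocyclic double bond. The bromine sits on C9, next to the carbonyl carbon C3. The methoxy and methyl groups sit on the carbon attached to C2, and that carbon stays double-bonded to C2 in the product.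

The forecaster reasoned that the methoxy group would feed electron density toward O7 and make that oxygen a better nucleophile. It also expected the same group to make C2 a poorer electrophile. The forecaster argued that the bromine would make C3 a more electrophilic carbon and dampen the nucleophilicity of C9. Both effects should point the same way, so C3-O7 should lead and C9-C2 should trail. The forecaster pictured positive charge gathering at C2 under the methoxy group. It concluded that C3-O7 should be a well-developed bond at the transition state and that C9-C2 should be a scarcely started one. It reasoned that the average of those two bonds should place the transition state in the centre. For the barrier, the forecaster expected the matched pair of an electron-rich and an electron-poor ketene to lower it against an unsubstituted pair, while the closing ring should work against that.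

Take the geometry next. The optimised structure has a single imaginary frequency of 408i cm-1. For the carbon-carbon bond the calculation gives a C9-C2 distance of 1.49 Å at the product end of the path and a C9-C2 distance of 1.93 Å at the transition state. The forecast of 2.45 Å for C9-C2 was 0.52 Å too long. The carbon-oxygen bond has a C3-O7 distance of 1.38 Å at the product end of the path and a C3-O7 distance of 2.44 Å at the transition state. The forecast of 1.85 Å for C3-O7 was 0.59 Å too short.

How far has the bonding itself come? The bond orders are of Wiberg's kind, in the IAO basis and the charges are IAO charges, at B3LYP-D3(BJ)/def2-SVP. The two forming bonds show a bond order of 0.44 for C9-C2 at the transition state and a bond order of 0.10 for C3-O7. Of the bonds that stay, the structure has a bond order of 1.35 for C9-C3 and a bond order of 1.57 for C2-O7. C9-C2 has made 43% of its change in bond order, and C3-O7 has made 10% of its change in bond order. On average the two forming bonds stand at 26% of their change in bond order. Turning to the position of the saddle point on the path, the blind forecast that the transition state would be central does not hold: this is an early transition state. The path has a single stage, with a synchronicity of 0.37 at the transition state. In the motion across the saddle point, C9-C2 makes up 88% of the stretching of the two forming bonds in the imaginary mode. The flow of charge between the molecules is also computed: partner A has given up 0.26 e of charge at the transition state, and partner B has taken up 0.26 e of charge at the transition state.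

That leaves the energies. Barriers are counted from the separated molecules; unless something else is named they are given in electronic energy, in the gas phase, at ωB97M-V/def2-TZVP//B3LYP-D3(BJ)/def2-SVP. The frontier orbitals of the two molecules come in here: the gap from the HOMO of partner B to the LUMO of partner A at B3LYP-D3(BJ)/def2-SVP, 3.1 eV, is smaller than the gap from the HOMO of partner A to the LUMO of partner B at B3LYP-D3(BJ)/def2-SVP, 5.1 eV. Bending both molecules into their transition-state shapes has its price, and the electronic distortion energy of partner B at B3LYP-D3(BJ)/def2-SVP in the gas phase, 15.8 kcal/mol, is larger than that of partner A, 8.6 kcal/mol. The 8.6 kcal/mol of electronic energy to distort partner A, the 15.8 kcal/mol of electronic energy to distort partner B and the electronic interaction energy of -11.3 kcal/mol between them add up to the barrier of 13.1 kcal/mol in electronic energy above the separated molecules at B3LYP-D3(BJ)/def2-SVP in the gas phase. The step as a whole has a reaction energy in electronic energy between the separate, relaxed molecules of the two sides at ωB97M-V/def2-TZVP//B3LYP-D3(BJ)/def2-SVP in the gas phase that comes to -44.5 kcal/mol. The answer to the question of height is a barrier of 16.3 kcal/mol in electronic energy above the separated molecules at ωB97M-V/def2-TZVP//B3LYP-D3(BJ)/def2-SVP in the gas phase. The blind forecast of 21.0 kcal/mol for the barrier in electronic energy above the separated molecules at ωB97M-V/def2-TZVP//B3LYP-D3(BJ)/def2-SVP in the gas phase was 4.7 kcal/mol too high.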